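The alkyne `CC(C)([Si](C)(C)C)[C:1]#[CH:8]` carries on C1 a carbon bearing two methyl groups and a trimethylsilyl group, and on C8 a lone hydrogen. Its partner `[Cl:5][C:2][Cl:9]` has two chlorine atoms on C2 and no other neighbour. The step as drawn is `[Cl:5][C:2][Cl:9].CC(C)([Si](C)(C)C)[C:1]#[CH:8]>>CC(C)([Si](C)(C)C)[C:1]1=[CH:8][C:2]1([Cl:5])[Cl:9]`.

As drawn, from left to right, this step is an addition of a singlet carbene to an alkyne (a cyclopropene forms).

Two bonds form at C2: C2-C8 and C2-C1. Both chlorine atoms stay on C2, and the silicon group stays where it is drawn.

How high should the climb be, judging from these structures alone? The forecaster reasoned that the step would need no bond breaking, only a reorganisation of the pi system. It thought that the chlorine lone pairs would stabilise the carbene and slow its addition. It assumed that the alkyl group on C1 would help the electrophilic carbene approach.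

How much energy should the step release? The forecaster expected a net release from turning a pi bond and a carbene into two sigma bonds. It reasoned that the tight product ring and the lost chlorine stabilisation of the carbene would take back part of that gain.

What does the calculation say about the climb? Unless something else is named, an energy here is an electronic energy at ωB97M-V/def2-TZVP on geometries from B3LYP-D3(BJ)/def2-SVP in the gas phase and a barrier is counted from the separated molecules. The calculation gives a 2.0 kcal/mol barrier at ωB97M-V/def2-TZVP//B3LYP-D3(BJ)/def2-SVP in the gas phase, in electronic energy, above the separated molecules. On that height, the blind forecast of 7.0 kcal/mol for the barrier in electronic energy above the separated molecules at ωB97M-V/def2-TZVP//B3LYP-D3(BJ)/def2-SVP in the gas phase was 5.0 kcal/mol too high.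

What becomes of this figure as the kind of energy changes? Adding zero-point energy brings a 2.5 kcal/mol barrier at ωB97M-V/def2-TZVP//B3LYP-D3(BJ)/def2-SVP in the gas phase, in electronic energy with zero-point energy, above the separated molecules. Enthalpy comes with a 2.4 kcal/mol barrier at ωB97M-V/def2-TZVP//B3LYP-D3(BJ)/def2-SVP in the gas phase, in enthalpy, above the separated molecules. Free energy then gives a 13.7 kcal/mol barrier at ωB97M-V/def2-TZVP//B3LYP-D3(BJ)/def2-SVP in the gas phase, in free energy (harmonic, 1 atm), above the separated molecules. Treating the low modes after Grimme gives a 14.8 kcal/mol barrier at ωB97M-V/def2-TZVP//B3LYP-D3(BJ)/def2-SVP in the gas phase, in free energy (low modes after Grimme, 1 atm), above the separated molecules.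

One choice remains, the standard state. The standard state of a dissolved species is a fixed concentration to which its free energy refers, chosen in place of a fixed pressure. On that footing the step has an 11.8 kcal/mol barrier at ωB97M-V/def2-TZVP//B3LYP-D3(BJ)/def2-SVP in the gas phase, in free energy (harmonic, 1 M), above the separated molecules. The low-mode treatment on the same footing gives a 12.9 kcal/mol barrier at ωB97M-V/def2-TZVP//B3LYP-D3(BJ)/def2-SVP in the gas phase, in free energy (low modes after Grimme, 1 M), above the separated molecules.

Where does the step lead?

The step has a reaction energy of -65.7 kcal/mol at ωB97M-V/def2-TZVP//B3LYP-D3(BJ)/def2-SVP in the gas phase, in electronic energy, between the minima at the two ends of the path.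

The path shows a reaction energy of -71.6 kcal/mol at B3LYP-D3(BJ)/def2-SVP in the gas phase, in electronic energy, between the minima at the two ends of the path.

The reaction gives a reaction energy of -69.3 kcal/mol at ωB97M-V/def2-TZVP//B3LYP-D3(BJ)/def2-SVP in the gas phase, in electronic energy, between the separate, relaxed molecules of the two sides.

The blind forecast of -40.0 kcal/mol for the reaction energy in electronic energy between the separate, relaxed molecules of the two sides at ωB97M-V/def2-TZVP//B3LYP-D3(BJ)/def2-SVP in the gas phase was 29.3 kcal/mol too high.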